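`O=C[C:4]([CH:6]=[CH2:3])=[CH2:1].C1CC1[CH:2]=[O:9]`

A formyl group sits on C4, which also bears the methylene end C1 and links through C6 to the other end, C3. A cyclopropyl group sits on C2, the aldehyde carbon, which carries O9. The drawn reaction is `O=C[C:4]([CH:6]=[CH2:3])=[CH2:1].C1CC1[CH:2]=[O:9]>>O=C[C:4]1=[CH:6][CH2:3][O:9][C@H:2](C2CC2)[CH2:1]1`. The step drawn here, read from left to right, is a hetero-Diels-Alder reaction of a diene with a heterodienophile. C1-C2 forms and C3-O9 forms. C4-C6 rises to a double bond. C1-C4 drops to a single bond, C6-C3 drops to a single bond, and C2-O9 drops to a single bond. The transition state is endo, with cyclopropyl as the reference group, and its reacting atoms form a ring of six atoms.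

From the structures one would expect a mismatch. The forecaster reasoned that the formyl group would draw electron density out of the diene and that the aldehyde carbonyl would be electron-poor as well. It expected no strong donor-acceptor pairing to lower the barrier. The barrier should then sit above those of activated all-carbon cycloadditions. For the overall energy, the forecaster reasoned that three pi bonds would be traded for a carbon-carbon sigma bond, a carbon-oxygen sigma bond and a new carbon-carbon double bond. It expected the formyl group to stay conjugated with the new ring alkene. Swapping a carbonyl pi bond for a carbon-oxygen sigma bond should pay less than the all-carbon case, and the step should still run downhill.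

Unless something else is named, an energy here is an electronic energy at ωB97M-V/def2-TZVP on geometries from B3LYP-D3(BJ)/def2-SVP in the gas phase, and a barrier is counted from the separated molecules. The calculation arrives at a 27.0 kcal/mol barrier in electronic energy above the separated molecules at ωB97M-V/def2-TZVP//B3LYP-D3(BJ)/def2-SVP in the gas phase. On the height of the saddle point, the blind forecast of 27.0 kcal/mol for the barrier in electronic energy above the separated molecules at ωB97M-V/def2-TZVP//B3LYP-D3(BJ)/def2-SVP in the gas phase is exactly the calculated value and counts as a hit.

The two molecules can also meet in a complex at the reactant end of the path, and that minimum is a second starting point. From it the climb comes out as a 29.5 kcal/mol barrier in electronic energy above the complex of the two partners at ωB97M-V/def2-TZVP//B3LYP-D3(BJ)/def2-SVP in the gas phase. The gap between the two zeros can also be read at the level of the geometries. Counted from the complex of the two partners the barrier in electronic energy at B3LYP-D3(BJ)/def2-SVP in the gas phase is 4.0 kcal/mol higher than counted from the separated molecules. Keep basis-set superposition in mind: with a double-zeta basis, partners that sit close use each other's basis functions, so the complex and the saddle point both come out a few kcal/mol too low relative to the separated molecules.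

Now the method can change while the geometries stay put. On the geometries optimised at B3LYP-D3(BJ)/def2-SVP, the saddle point's and those of the minima on both sides, the barrier in electronic energy above the separated molecules in the gas phase comes to 21.9 kcal/mol at B3LYP-D3(BJ)/def2-SVP, 25.1 kcal/mol at B3LYP-D3(BJ)/def2-TZVP, 21.8 kcal/mol at PBE0-D3(BJ)/def2-TZVP, 27.8 kcal/mol at ωB97X-D/def2-TZVP and 27.0 kcal/mol at ωB97M-V/def2-TZVP. Taking the geometry's own level as reference, in electronic energy in the gas phase, the change from B3LYP-D3(BJ)/def2-SVP to B3LYP-D3(BJ)/def2-TZVP//B3LYP-D3(BJ)/def2-SVP raises the barrier, counted from the separated molecules, by 3.2 kcal/mol. The next comparison is of the same kind: in electronic energy in the gas phase, the change from B3LYP-D3(BJ)/def2-SVP to PBE0-D3(BJ)/def2-TZVP//B3LYP-D3(BJ)/def2-SVP moves the barrier, counted from the separated molecules, by 0.1 kcal/mol, which counts as about the same. Finally, in electronic energy in the gas phase, the change from B3LYP-D3(BJ)/def2-SVP to ωB97X-D/def2-TZVP//B3LYP-D3(BJ)/def2-SVP raises the barrier, counted from the separated molecules, by 5.9 kcal/mol.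

The step leads to the ring product. The path closes with a reaction energy of -25.2 kcal/mol in electronic energy between the minima at the two ends of the path at ωB97M-V/def2-TZVP//B3LYP-D3(BJ)/def2-SVP in the gas phase. The geometry's own level has a reaction energy of -22.6 kcal/mol in electronic energy between the minima at the two ends of the path at B3LYP-D3(BJ)/def2-SVP in the gas phase. The two sides stand at a reaction energy of -28.6 kcal/mol in electronic energy between the separate, relaxed molecules of the two sides at ωB97M-V/def2-TZVP//B3LYP-D3(BJ)/def2-SVP in the gas phase. The blind forecast of -21.0 kcal/mol for the reaction energy in electronic energy between the separate, relaxed molecules of the two sides at ωB97M-V/def2-TZVP//B3LYP-D3(BJ)/def2-SVP in the gas phase lies 7.6 kcal/mol over the calculated value.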